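`COC(OC)[C:5]1([N+:4](=[O:3])[O-:6])CC[CH2:9]1`

What changes in this elimination when the group on C5 is swapped for another?

One thing changes, and one thing alone: the group on C5 is dimethoxymethyl in one member and pentafluorophenyl in the other. Take the dimethoxymethyl member as drawn: `COC(OC)[C:5]1([N+:4](=[O:3])[O-:6])CC[CH2:9]1>>COC(OC)[C:5]1=[CH:9]CC1.[N:4](=[O:3])[OH:6]`. The pentafluorophenyl member starts from `O=[N+]([O-])C1(c2c(F)c(F)c(F)c(F)c2F)CCC1`, and its labels run the same way. Each reactant holds a four-membered ring.

Now read the drawing atom by atom. C5 carries the nitro group through C5-N4, and its ring neighbour C9 carries H9. H9-O6 forms, H9-C9 breaks and C5-N4 breaks, all in the same step, while C9-C5 rises to a double bond. The varied group sits directly on C5, at one end of a breaking bond.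

Three questions open up. How high is the barrier in each member? How long does C5-N4 get at the transition state? And what does H9 do between C9 and O6?

Start with the barrier. Energies need a convention: unless something else is named, an energy here is an electronic energy at ωB97M-V/def2-TZVP on geometries from B3LYP-D3(BJ)/def2-SVP in the gas phase and a barrier is counted from the reactant at its lowest located minimum. In the calculation, going from the pentafluorophenyl member to the dimethoxymethyl member raises the barrier in electronic energy above the reactant at its lowest located minimum at ωB97M-V/def2-TZVP//B3LYP-D3(BJ)/def2-SVP in the gas phase by 3.4 kcal/mol, from 46.5 kcal/mol to 49.9 kcal/mol.

Turn now to the two transition states, one bond at a time. For any talk of how far a bond has come, the bond orders are of Wiberg's kind, in the IAO basis, at B3LYP-D3(BJ)/def2-SVP. The bond on the changed carbon is the place to begin. In the optimised structures, C5-N4 at the transition state of the pentafluorophenyl member, 2.36 Å, is longer than that bond at the transition state of the dimethoxymethyl member, 2.24 Å. Looking inside the pentafluorophenyl member, at the transition state of the pentafluorophenyl member, H9-O6 is less advanced than C5-N4, and C5-N4 is further along than H9-C9 at the transition state of the pentafluorophenyl member.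

Next comes the hydrogen in transit. On the side it is leaving, H9-C9 at the transition state of the pentafluorophenyl member, 1.33 Å, is shorter than that bond at the transition state of the dimethoxymethyl member, 1.37 Å. On the side it is heading for, H9-O6 at the transition state of the dimethoxymethyl member, 1.25 Å, is shorter than that bond at the transition state of the pentafluorophenyl member, 1.30 Å.

Step back from the single bonds to the whole change. Here the mean share of their change in bond order that the three forming and breaking bonds have made at the transition state of the pentafluorophenyl member, 61%, and that at the transition state of the dimethoxymethyl member, 64%, are about the same, and the transition state is late in both members. How evenly do the bonds move? In this calculation, the synchronicity at the transition state of the dimethoxymethyl member, 0.91, is larger than that at the transition state of the pentafluorophenyl member, 0.84.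

Where does the step end, once the two product molecules have separated? For that end point, the reaction energy in electronic energy between the separate, relaxed molecules of the two sides at ωB97M-V/def2-TZVP//B3LYP-D3(BJ)/def2-SVP in the gas phase for the pentafluorophenyl member, 19.3 kcal/mol, is lower than that for the dimethoxymethyl member, 25.7 kcal/mol.

Back to the distance. Does the C5-N4 distance at the transition state go along with the barrier in this pair?

In this pair the lower barrier in electronic energy above the reactant at its lowest located minimum at ωB97M-V/def2-TZVP//B3LYP-D3(BJ)/def2-SVP in the gas phase goes with the longer C5-N4 distance at the transition state.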